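Groups first, read off the drawn reactant `C/[CH:1]=[CH:9]/[CH2:3][CH2:8]/[CH:7]=[CH:5]/C(F)(F)F`. Its backbone is an open chain of six carbons, running C1, C9, C3, C8, C7, C5, and the substituents sit on the two ends: a methyl group on C1 and a trifluoromethyl group on C5. Each end carbon also bears one hydrogen. The next atoms in, C9 and C7, bear one hydrogen each and no other group. C1 is double-bonded to C9 and C5 to C7, and both double bonds are drawn trans. The middle of the chain is two methylene carbons, C3 and C8, with a single bond between them. The methyl carbon and the trifluoromethyl carbon lie outside the six reacting atoms.

The step as drawn: `C/[CH:1]=[CH:9]/[CH2:3][CH2:8]/[CH:7]=[CH:5]/C(F)(F)F>>C[C@@H:1]([CH:9]=[CH2:3])[C@H:5](C(F)(F)F)[CH:7]=[CH2:8]`. The step drawn here, read from left to right, is a Cope rearrangement.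

C1-C5 forms, joining the two substituted ends of the chain. C3-C8, the bond between the methylene carbons, breaks. C9-C3 rises to a double bond, and C8-C7 rises to a double bond. C1-C9 drops to a single bond, and C7-C5 drops to a single bond. At the saddle point the six reacting atoms form a ring, and that ring is a boat.

The open chain has become a branched one. C1 now bears the methyl group, a hydrogen and a vinyl group made of C9 and C3; C5 bears the trifluoromethyl group, a hydrogen and a vinyl group made of C7 and C8. Both are stereocentres as drawn.

The geometries come from B3LYP-D3(BJ)/def2-SVP; the barriers, electronic energies in the gas phase, count from the reactant at its lowest located minimum. Between B3LYP/def2-SVP and B3LYP-D3(BJ)/def2-SVP this step's barrier moves by -4.8 kcal/mol: from 45.0 kcal/mol to 40.2 kcal/mol. The class's own record, 506 steps computed alike: a median move of -2.6 kcal/mol, eight of ten from -5.0 kcal/mol to -1.6 kcal/mol: this step lies inside that span. For a next step of this class computed alike: add the class's median to the barrier at B3LYP/def2-SVP and allow for 2.4 kcal/mol: so near the sum came to the barrier at B3LYP-D3(BJ)/def2-SVP in eight of ten or more of these steps. On this step itself 45.0 kcal/mol with the median added gives 42.4 kcal/mol, 2.2 kcal/mol from the 40.2 kcal/mol at B3LYP-D3(BJ)/def2-SVP: within that allowance.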